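`[c:10]1(-[c:5]2[nH:1]c(=O)c(C(O)=O)c([c:3]2[CH2:8]C)O)[cH:6]cc(N(C)C)c[c:2]1[CH3:9]`

A pyridone ring and a benzene ring make up this molecule, and a single bond from C5 to C10 joins them. Here is the drawing: `[c:10]1(-[c:5]2[nH:1]c(=O)c(C(O)=O)c([c:3]2[CH2:8]C)O)[cH:6]cc(N(C)C)c[c:2]1[CH3:9]`. No bond forms or breaks: this is a biaryl-type turn through the plane. The pyridone ring carries an ethyl group, a hydroxy group and a carboxylic acid, and the acid sits on the carbon between the hydroxy group and the ring carbonyl. N1 and C3 flank C5 on that ring. On the benzene ring, C2 and C6 flank C10, and a dimethylamino group sits opposite C10. Both energies and geometries were computed with the neural network potential OrbMol v2. Now take the ring edges. Around C5-C10, N1 bears a hydrogen, C3 bears a methylene carbon, C6 bears a hydrogen and C2 bears a methyl group. Going through the plane brings C3 past C6 and N1 past C2. The drawing leaves several things open. How far from the plane do the rings stand at the outset, and how far do they get at the top? Which hydrogens come nearest each other on each edge? Does the joining bond stretch, and does the ring angle beside it open? What does the climb cost, and do the two ends sit level? The potential imitates ωB97M-V with def2-TZVPD. Take the shape first. At the outset the twist about C5-C10 is about 75°, at the top 3°, at the finish about 75°. The torsion C3-C5-C10-C2 is 176° at the top. Where C3 passes C6, H8···H6 closes to 1.74 Å at the top. On the edge where N1 faces C2, the closest contact at the top is H1···H9 at 1.78 Å. Next come the joining bond and the angle beside it. At the outset C5-C10 is 1.48 Å, at the top 1.50 Å, at the finish 1.49 Å. At the top the angle C3-C5-C10 comes to 129°; it is 124° at the outset and 124° at the finish. Now the energies. The measure is gas-phase electronic energy, from the starting form. The passage takes a climb of 15.0 kcal/mol to the saddle point. The barrier comes from one starting conformer. End minus start comes to 0.0 kcal/mol, and the two count as level. Only this passage was computed, not the one that brings C3 past C2.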